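`COC(OC)[CH2:5]/[CH:9]=[CH:4]\[CH:11]=[CH:3]/[CH:7]=[CH2:8]`

One bond has to be made, H5-C8, and one has to be broken, H5-C5, in `COC(OC)[CH2:5]/[CH:9]=[CH:4]\[CH:11]=[CH:3]/[CH:7]=[CH2:8]>>COC(OC)\[CH:5]=[CH:9]/[CH:4]=[CH:11]\[CH:3]=[CH:7]/[CH3:8]`. The step drawn here, read from left to right, is a [1,7]-sigmatropic hydrogen shift. The reactant is an open chain with no formal charge. One end of it is an acetal carbon that carries two methoxy groups and one hydrogen and is bonded to C5. C5 is a saturated carbon: besides the acetal carbon it bears H5, one further hydrogen and C9. From C9 a conjugated triene runs along the chain, with double bonds between C9 and C4, between C11 and C3, and between C7 and C8, and with the single bonds C4-C11 and C3-C7 linking them. The double bonds between C9 and C4 and between C11 and C3 are drawn cis. C9, C4, C11, C3 and C7 each bear one hydrogen, and C8 is a methylene end with two hydrogens and no further carbon. H5 leaves one end of this chain of seven carbon atoms, C5, and arrives at the other, C8. Every bond between these seven atoms changes its order in the same step. C5-C9, C4-C11 and C3-C7 each rise to a double bond, while C9-C4, C11-C3 and C7-C8 each drop to a single bond. The acetal carbon and its methoxy groups keep all their bonds. In the product C8 is a methyl carbon bearing the former H5, C5 bears one hydrogen and the acetal carbon, and the three double bonds of the new triene, all drawn cis, start at C5. Gas phase, electronic energies, barriers from the reactant at its lowest located minimum; the geometries come from B3LYP-D3(BJ)/def2-SVP. 22.1 kcal/mol at B3LYP-D3(BJ)/def2-SVP, 24.3 kcal/mol at B3LYP-D3(BJ)/def2-TZVP: this step's barrier moves by +2.2 kcal/mol between the two. Among the 151 steps of its class computed alike the median move is +2.1 kcal/mol; between +1.8 kcal/mol and +2.7 kcal/mol lie eight of ten: this step lies inside that span. For a next step of this class computed alike: add the class's median to the barrier at B3LYP-D3(BJ)/def2-SVP and allow for 0.6 kcal/mol: so near the sum came to the barrier at B3LYP-D3(BJ)/def2-TZVP in eight of ten or more of these steps. For this step too the sum came within the allowance: 24.2 kcal/mol, 0.1 kcal/mol from its barrier at B3LYP-D3(BJ)/def2-TZVP.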